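Let us start with what is drawn. The alkene `[CH2:7]=[C:9](C)COC` has a terminal methylene carbon, C7, joined to C9, and C9 carries a methyl group and a methoxymethyl arm. The peracid `C[C:1](=[O:10])[O:3][OH:6]` has the chain C1, O3, O6, H6, with the carbonyl oxygen O10 also on C1. In one step C7-O6 forms and C9-O6 forms, O6-O3 breaks, O6-H6 breaks and H6-O10 forms. The products are the epoxide `COC[C@]1(C)CO1` and the acid `CC(=O)O`.

What would one say about the energies from the drawing alone? The forecaster reasoned that two carbon substituents on the double bond should bring the barrier down. It thought that the ether oxygen in the arm would take back part of that help. For the reaction energy the forecaster argued that a weak peroxide bond and a pi bond would be traded for two strong bonds from carbon to oxygen, so it expected a large release of energy despite the cost of the small ring.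

Now we need a convention: energies are given in electronic energy at ωB97M-V/def2-TZVP//B3LYP-D3(BJ)/def2-SVP in the gas phase, unless something else is named, and a barrier is counted from the separated molecules. For the saddle point we obtain a barrier in electronic energy above the separated molecules at ωB97M-V/def2-TZVP//B3LYP-D3(BJ)/def2-SVP in the gas phase that comes to 21.3 kcal/mol. On the height of that climb, the blind forecast of 14.0 kcal/mol for the barrier in electronic energy above the separated molecules at ωB97M-V/def2-TZVP//B3LYP-D3(BJ)/def2-SVP in the gas phase was 7.3 kcal/mol too low. Across the whole step the calculation finds a reaction energy of -51.1 kcal/mol in electronic energy between the separate, relaxed molecules of the two sides at ωB97M-V/def2-TZVP//B3LYP-D3(BJ)/def2-SVP in the gas phase. The blind forecast of -53.0 kcal/mol for the reaction energy in electronic energy between the separate, relaxed molecules of the two sides at ωB97M-V/def2-TZVP//B3LYP-D3(BJ)/def2-SVP in the gas phase was 1.9 kcal/mol too low, which counts as a hit.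

Next we walk through the kinds of energy. Zero-point energy is the vibrational energy that a molecule keeps even in its lowest state. Adding it, going from electronic energy to electronic energy with zero-point energy at B3LYP-D3(BJ)/def2-SVP in the gas phase moves the barrier, counted from the separated molecules, by 0.0 kcal/mol, which counts as about the same. One rung on, going from electronic energy to enthalpy at B3LYP-D3(BJ)/def2-SVP in the gas phase moves the barrier, counted from the separated molecules, by 0.0 kcal/mol, which counts as about the same. With the free energy the picture changes: going from electronic energy to free energy (harmonic, 1 atm) at B3LYP-D3(BJ)/def2-SVP in the gas phase raises the barrier, counted from the separated molecules, by 11.2 kcal/mol. Treating the soft vibrations separately, we arrive at a barrier in free energy (low modes after Grimme, 1 atm) above the separated molecules at ωB97M-V/def2-TZVP//B3LYP-D3(BJ)/def2-SVP in the gas phase that comes to 33.8 kcal/mol. Changing the standard state as well leaves us with a barrier in free energy (low modes after Grimme, 1 M) above the separated molecules at ωB97M-V/def2-TZVP//B3LYP-D3(BJ)/def2-SVP in the gas phase that comes to 31.9 kcal/mol.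

Last, from where do we count? The two partners can first form a complex, and from that zero we get a barrier in electronic energy above the complex of the two partners at ωB97M-V/def2-TZVP//B3LYP-D3(BJ)/def2-SVP in the gas phase that comes to 26.3 kcal/mol.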